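`CC[S@@:4]([CH2:1][CH3:9])=[N:2]C(=O)c1ccc(Br)cc1`

Start with what stands on the reacting atoms. S4 has three neighbours: N2 and two ethyl groups. One ethyl group carries the labels: C1 is its methylene carbon on S4, C9 is its methyl carbon, and H9 is one hydrogen of that methyl. N2 is double-bonded to S4 and single-bonded to a carbonyl carbon, and that carbonyl sits on a benzene ring with a bromine opposite it.

The step as drawn is `CC[S@@:4]([CH2:1][CH3:9])=[N:2]C(=O)c1ccc(Br)cc1>>[CH2:9]=[CH2:1].CC[S:4][NH:2]C(=O)c1ccc(Br)cc1`. The step drawn here, read from left to right, is a syn elimination of a sulfilimine over five centres, the nitrogen taking the beta hydrogen, giving an alkene and a sulfenamide. Read off the two sides, H9-C9 and C1-S4 break, H9-N2 forms, S4-N2 drops to a single bond, and C9-C1 rises to a double bond. C9 and C1 leave as `C=C`, and S4 stays on N2 in `CCSNC(=O)c1ccc(Br)cc1`, which keeps the second ethyl group, the carbonyl group and its ring.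

What does a sceptic have to know here? To begin with, where the structures come from. The saddle point and the minima on both sides were optimised at B3LYP-D3(BJ)/def2-SVP in gas phase, and every other level named below is a single point on those structures. Two questions stay open. How high is the barrier at the geometry's own level, and how much of that number belongs to the level chosen? Does the step cost energy or return it, and does the sign stay the same from level to level?

Unless the sentence names something else, read every energy as electronic energy at B3LYP-D3(BJ)/def2-SVP in the gas phase and every barrier as measured from the reactant at its lowest located minimum. The calculation finds a barrier that comes to 25.9 kcal/mol in electronic energy above the reactant at its lowest located minimum at B3LYP-D3(BJ)/def2-SVP in the gas phase. The overall balance of the step is a reaction energy that comes to 2.7 kcal/mol in electronic energy between the separate, relaxed molecules of the two sides at B3LYP-D3(BJ)/def2-SVP in the gas phase.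

What does the dispersion term contribute to that barrier? Remove it and keep the basis set, and the single point to read is B3LYP/def2-SVP. That level returns a barrier that comes to 26.4 kcal/mol in electronic energy above the reactant at its lowest located minimum at B3LYP/def2-SVP//B3LYP-D3(BJ)/def2-SVP in the gas phase. Its balance for the step is a reaction energy that comes to -3.1 kcal/mol in electronic energy between the separate, relaxed molecules of the two sides at B3LYP/def2-SVP//B3LYP-D3(BJ)/def2-SVP in the gas phase. At B3LYP-D3(BJ)/def2-SVP, in electronic energy, the D3(BJ) dispersion term moves the barrier, counted from the reactant at its lowest located minimum, by 0.5 kcal/mol: the two values count as about the same.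

Now the dispersion term stays and the basis set is exchanged. What comes out? The first such single point yields a barrier that comes to 29.4 kcal/mol in electronic energy above the reactant at its lowest located minimum at B3LYP-D3(BJ)/6-31G(d)//B3LYP-D3(BJ)/def2-SVP in the gas phase. Its overall balance is a reaction energy that comes to 6.8 kcal/mol in electronic energy between the separate, relaxed molecules of the two sides at B3LYP-D3(BJ)/6-31G(d)//B3LYP-D3(BJ)/def2-SVP in the gas phase. From B3LYP-D3(BJ)/def2-SVP to B3LYP-D3(BJ)/6-31G(d)//B3LYP-D3(BJ)/def2-SVP the barrier, counted from the reactant at its lowest located minimum, rises by 3.5 kcal/mol; both barriers are in electronic energy in the gas phase.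

A further basis set needs the same check. The second such single point yields a barrier that comes to 30.6 kcal/mol in electronic energy above the reactant at its lowest located minimum at B3LYP-D3(BJ)/def2-TZVP//B3LYP-D3(BJ)/def2-SVP in the gas phase. Its overall balance is a reaction energy that comes to 5.5 kcal/mol in electronic energy between the separate, relaxed molecules of the two sides at B3LYP-D3(BJ)/def2-TZVP//B3LYP-D3(BJ)/def2-SVP in the gas phase. From B3LYP-D3(BJ)/def2-SVP to B3LYP-D3(BJ)/def2-TZVP//B3LYP-D3(BJ)/def2-SVP the barrier, counted from the reactant at its lowest located minimum, rises by 4.7 kcal/mol; both barriers are in electronic energy in the gas phase.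

A different functional is the remaining test. What does it give on these structures? That single point holds a barrier that comes to 35.5 kcal/mol in electronic energy above the reactant at its lowest located minimum at M06-2X/def2-TZVP//B3LYP-D3(BJ)/def2-SVP in the gas phase. Its overall balance is a reaction energy that comes to 5.6 kcal/mol in electronic energy between the separate, relaxed molecules of the two sides at M06-2X/def2-TZVP//B3LYP-D3(BJ)/def2-SVP in the gas phase. From B3LYP-D3(BJ)/def2-SVP to M06-2X/def2-TZVP//B3LYP-D3(BJ)/def2-SVP the barrier, counted from the reactant at its lowest located minimum, rises by 9.6 kcal/mol; both barriers are in electronic energy in the gas phase.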